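`o1[cH:5][cH:9][cH:6][cH:4]1.C[C:1](c1ccc(OC(F)(F)F)cc1)=[S:8]`

Good morning, everyone: let us start with the groups on and next to the reacting atoms. What sits on C1? In `C[C:1](c1ccc(OC(F)(F)F)cc1)=[S:8]`, a thioketone, C1 carries a methyl group and a phenyl ring with a trifluoromethoxy group in the para position, and C1 is double-bonded to S8. And in the other molecule? `o1[cH:5][cH:9][cH:6][cH:4]1` is furan, a five-membered ring, and you find C4 and C5 flanking the ring oxygen, each bearing one hydrogen, with C6 next to C4 and C9 next to C5. Written as one step, you have `o1[cH:5][cH:9][cH:6][cH:4]1.C[C:1](c1ccc(OC(F)(F)F)cc1)=[S:8]>>C[C@:1]1(c2ccc(OC(F)(F)F)cc2)[C@H:5]2O[C@H:4]([CH:6]=[CH:9]2)[S:8]1`. As drawn, from left to right, this step is a hetero-Diels-Alder reaction of a diene with a thiocarbonyl compound.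

Which atom of furan meets which end of the thioketone? The labels tell you: two bonds form, C5-C1 and C4-S8. Which bonds are gone? None: the existing bonds change their order instead. C1-S8 drops to a single bond, C5-C9 and C6-C4 each drop to a single bond, and C9-C6 rises to a double bond. What do you have on the product side? One molecule, `C[C@:1]1(c2ccc(OC(F)(F)F)cc2)[C@H:5]2O[C@H:4]([CH:6]=[CH:9]2)[S:8]1`, a bicycle in which C1, C5, C9, C6, C4 and S8 make up a six-membered ring and the oxygen bridges C4 and C5. C1 now holds the methyl group, the aryl ring, C5 and S8. C4 holds S8, the oxygen, C6 and a hydrogen, and C5 holds C1, the oxygen, C9 and a hydrogen. All three are stereocentres as drawn.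

Each reaction energy is taken between the separate, relaxed molecules of the two sides; the two levels differ in how the energy is computed, not in the structures: the geometries are those of B3LYP-D3(BJ)/def2-SVP; electronic energies in the gas phase are used throughout. This step's reaction energy is -4.6 kcal/mol at M06-2X/def2-TZVP and -8.1 kcal/mol at ωB97M-V/def2-TZVP; that is a shift of -3.5 kcal/mol. Within the class, over 160 counted steps, shifts run from -4.3 kcal/mol to -1.4 kcal/mol in eight cases of ten, with a median of -2.8 kcal/mol; this step, one of those counted, lies inside that span. On a further step of the class, take 2.8 kcal/mol off the value at M06-2X/def2-TZVP, and the result estimates that step's reaction energy at ωB97M-V/def2-TZVP, usually to within 1.5 kcal/mol, that span's farthest reach from its median; the margin is on the shift between the two levels alone, not on how accurate either level is; a margin of more than half the median (1.5 kcal/mol on 2.8 kcal/mol) leaves the sign of the shift settled in eight cases of ten and its size open between -4.3 kcal/mol and -1.4 kcal/mol: what carries over is which way, not how far. For this step the rule yields -4.6 kcal/mol less 2.8 kcal/mol, that is -7.4 kcal/mol, against -8.1 kcal/mol at ωB97M-V/def2-TZVP, 0.7 kcal/mol away, inside the margin; the rule aside, 3.5 kcal/mol separates the value at M06-2X/def2-TZVP from the value at ωB97M-V/def2-TZVP.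

How often such an estimate holds was counted on some computed cases of the class; for further cases it may hold less often.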